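I start with what is drawn. The diene is `C=CC(=C)C`, with labels `C[C:4]([CH:5]=[CH2:1])=[CH2:3]`. C4 carries a methyl group, and C1 and C3 are its methylene ends. The other molecule is `C=CC(=O)N(C)C`, with labels `CN(C)C(=O)[CH:2]=[CH2:8]`. C2 carries the dimethylamide group, and C8 is a methylene end.

Now the bonds. C1-C8 forms. C3-C2 forms. That closes a ring of six atoms. C1-C5 drops to a single bond. C4-C3 drops to a single bond. C8-C2 drops to a single bond. C5-C4 rises to a double bond. The product is `CC1=CCC[C@@H](C(=O)N(C)C)C1`. The transition state I follow is the endo one, with the amide carbonyl group s-cis to the C8-C2 double bond.

How high should the climb be? The forecaster reasoned that the methyl group would push some electron density into the diene. It reasoned that the amide would pull on the alkene only moderately, because the nitrogen lone pair would compete for the carbonyl group. The forecaster thought the s-cis form would add a little to the cost. It expected the barrier of a moderately activated cycloaddition. For the reaction energy, the forecaster reasoned that trading two pi bonds for two sigma bonds should release a great deal of energy.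

I need a convention now: barriers are counted from the separated molecules; unless something else is named they are given in electronic energy, in the gas phase, at ωB97M-V/def2-TZVP//B3LYP-D3(BJ)/def2-SVP. The calculation gives a barrier of 16.6 kcal/mol in electronic energy above the separated molecules at ωB97M-V/def2-TZVP//B3LYP-D3(BJ)/def2-SVP in the gas phase. On the barrier, the blind forecast of 20.5 kcal/mol for the barrier in electronic energy above the separated molecules at ωB97M-V/def2-TZVP//B3LYP-D3(BJ)/def2-SVP in the gas phase came out 3.9 kcal/mol too high. For the whole step the calculation gives a reaction energy of -47.9 kcal/mol in electronic energy between the separate, relaxed molecules of the two sides at ωB97M-V/def2-TZVP//B3LYP-D3(BJ)/def2-SVP in the gas phase. On that count, the blind forecast of -40.0 kcal/mol for the reaction energy in electronic energy between the separate, relaxed molecules of the two sides at ωB97M-V/def2-TZVP//B3LYP-D3(BJ)/def2-SVP in the gas phase came out 7.9 kcal/mol too high.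

Next I change the starting point. The two partners form a complex, and from it the calculation gives a barrier of 20.5 kcal/mol in electronic energy above the complex of the two partners at ωB97M-V/def2-TZVP//B3LYP-D3(BJ)/def2-SVP in the gas phase.

Then I change the level and keep the geometry. The calculation finds that on this one geometry the barrier in electronic energy above the separated molecules in the gas phase comes to 9.3 kcal/mol at B3LYP-D3(BJ)/def2-SVP, 12.7 kcal/mol at M06-2X/def2-SVP, 11.0 kcal/mol at PBE0-D3(BJ)/def2-TZVP and 16.6 kcal/mol at ωB97M-V/def2-TZVP. Against the geometry's own level, going from B3LYP-D3(BJ)/def2-SVP to M06-2X/def2-SVP//B3LYP-D3(BJ)/def2-SVP, in electronic energy in the gas phase, raises the barrier by 3.3 kcal/mol. Likewise, going from B3LYP-D3(BJ)/def2-SVP to PBE0-D3(BJ)/def2-TZVP//B3LYP-D3(BJ)/def2-SVP, in electronic energy in the gas phase, raises the barrier by 1.6 kcal/mol.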